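`FC(F)(F)[C:5]#[N+:7][O-:9].O=C1C=C(Cl)C(=O)[CH:1]=[CH:4]1`

Notes to self on the bonds that have to be made and broken. C5-C1 forms and O9-C4 forms; nothing on the drawn structures breaks outright. The reaction as labelled is `FC(F)(F)[C:5]#[N+:7][O-:9].O=C1C=C(Cl)C(=O)[CH:1]=[CH:4]1>>O=C1C=C(Cl)C(=O)[C@@H:1]2[C:5](C(F)(F)F)=[N:7][O:9][C@H:4]12`.

Reading the partners as drawn: `FC(F)(F)[C:5]#[N+:7][O-:9]` carries the trifluoromethyl group on C5, then N7 with a formal positive charge, then O9 with a formal negative charge. The other molecule, `O=C1C=C(Cl)C(=O)[CH:1]=[CH:4]1`, is a six-membered ring with two carbonyl groups, a chlorine on one of its double bonds, and two hydrogen-bearing carbons, C1 and C4, on the double bond that reacts. In the product `O=C1C=C(Cl)C(=O)[C@@H:1]2[C:5](C(F)(F)F)=[N:7][O:9][C@H:4]12` C1 sits next to the carbonyl carbon that also neighbours the chlorine-bearing carbon. C5-N7 drops to a double bond, drawn triple at the start. C1-C4 drops to a single bond. At the saddle point the reacting atoms C1, C5, N7, O9 and C4 form a ring of five atoms.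

Geometries: the saddle point and the minima on both sides were optimised at B3LYP-D3(BJ)/def2-SVP in the gas phase. Every other level is a single point on those structures.

Questions to keep open. How high is the barrier at the geometry's own level? How does the number differ once the dispersion term is left out, once another level with the same basis set is used, and once both change?

Convention, said once: the level is B3LYP-D3(BJ)/def2-SVP in the gas phase and the energies are given in electronic energy, unless something else is named; a barrier is counted from the separated molecules.

Shifts come before the absolute values. For the dispersion term, at B3LYP-D3(BJ)/def2-SVP, in electronic energy, the D3(BJ) dispersion term lowers the barrier, counted from the separated molecules, by 8.2 kcal/mol. Next level by name: set against B3LYP-D3(BJ)/def2-SVP, PBE0-D3(BJ)/def2-SVP//B3LYP-D3(BJ)/def2-SVP moves the barrier, counted from the separated molecules, by 0.2 kcal/mol, which counts as about the same, both in electronic energy in the gas phase. Then the level with the other basis set: set against B3LYP-D3(BJ)/def2-SVP, ωB97X-D/def2-TZVP//B3LYP-D3(BJ)/def2-SVP raises the barrier, counted from the separated molecules, by 7.6 kcal/mol, both in electronic energy in the gas phase.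

Now the barriers themselves, same order of levels. The geometry's own level yields a barrier in electronic energy above the separated molecules at B3LYP-D3(BJ)/def2-SVP in the gas phase that comes to 5.6 kcal/mol. The single point with the dispersion term left out has a barrier in electronic energy above the separated molecules at B3LYP/def2-SVP//B3LYP-D3(BJ)/def2-SVP in the gas phase that comes to 13.8 kcal/mol. After that comes a barrier in electronic energy above the separated molecules at PBE0-D3(BJ)/def2-SVP//B3LYP-D3(BJ)/def2-SVP in the gas phase that comes to 5.8 kcal/mol. The remaining single point shows a barrier in electronic energy above the separated molecules at ωB97X-D/def2-TZVP//B3LYP-D3(BJ)/def2-SVP in the gas phase that comes to 13.2 kcal/mol.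

Reaction energies get their own paragraph, again level by level. What does closing the two new bonds return? The calculation finds a -37.5 kcal/mol reaction energy in electronic energy between the separate, relaxed molecules of the two sides at B3LYP-D3(BJ)/def2-SVP in the gas phase. The next entry is a -30.2 kcal/mol reaction energy in electronic energy between the separate, relaxed molecules of the two sides at B3LYP/def2-SVP//B3LYP-D3(BJ)/def2-SVP in the gas phase. Third in the series stands a -44.0 kcal/mol reaction energy in electronic energy between the separate, relaxed molecules of the two sides at PBE0-D3(BJ)/def2-SVP//B3LYP-D3(BJ)/def2-SVP in the gas phase. The series closes with a -39.4 kcal/mol reaction energy in electronic energy between the separate, relaxed molecules of the two sides at ωB97X-D/def2-TZVP//B3LYP-D3(BJ)/def2-SVP in the gas phase.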